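In `CC[CH:4]=[N+:1]=[N-:3].C[C:7](C)=[CH2:5]>>CC[C@@H:4]1[N:1]=[N:3][C:7](C)(C)[CH2:5]1` two bonds have to be made, C4-C5 and N3-C7, and none has to be broken outright. As drawn, from left to right, this step is a 1,3-dipolar cycloaddition of a diazo compound to an alkene.

The diazo partner is `CC[CH:4]=[N+:1]=[N-:3]`. Its carbon C4 carries an ethyl group and one hydrogen and is double-bonded to N1. N1 bears the formal plus charge and is double-bonded in turn to the end nitrogen N3, which bears the formal minus charge. The alkene is isobutene, `[CH2:5]=[C:7](C)C`. Its double bond joins C5, a methylene end with two hydrogens, to C7, which carries two methyl groups and no hydrogen. Both molecules are neutral overall, and the product holds every atom of the two.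

The diazo unit offers C4 and N3 as its ends, and the alkene offers C5 and C7. The drawing pairs them in one particular way: C4 bonds to the methylene end C5, and the end nitrogen N3 bonds to C7, the carbon with the two methyl groups. C4-N1 drops to a single bond. C5-C7 drops to a single bond. N1-N3 is drawn as a double bond on both sides of the arrow.

The product, `CC[C@H:4]1[CH2:5][C:7](C)(C)[N:3]=[N:1]1`, is a five-membered ring of three carbons and two nitrogens, closed by the new bonds C4-C5 and N3-C7. The formal charges are gone, and neither nitrogen bears a hydrogen. C4 still holds its ethyl group and its hydrogen and is now a stereocentre, drawn as one mirror form. C7 still holds its two methyl groups.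

Both barriers are electronic energies in the gas phase, counted from the separated molecules, on geometries from B3LYP-D3(BJ)/def2-SVP. This step's barrier reads 11.7 kcal/mol at B3LYP-D3(BJ)/def2-SVP and 14.4 kcal/mol at B3LYP-D3(BJ)/def2-TZVP, a move by +2.7 kcal/mol. The class's own record, 633 steps computed alike: a median move of +2.9 kcal/mol, eight of ten from +2.1 kcal/mol to +4.3 kcal/mol: this step lies inside that span. A next step of this class computed alike: its barrier at B3LYP-D3(BJ)/def2-SVP plus the class's median, give or take 1.4 kcal/mol, is what to expect at B3LYP-D3(BJ)/def2-TZVP: it held in eight of ten or more of these steps. For this step too the sum came within the allowance: 14.6 kcal/mol, 0.2 kcal/mol from its barrier at B3LYP-D3(BJ)/def2-TZVP.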